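`C1CC1[C@H]1C[C@H:7]2[CH:3]=[N:6][C@@H:2]1[N:9]=[N:8]2`

Start with what hangs on the atoms that matter. C7 and C2 are the two bridgehead carbons, and each carries one hydrogen and no group of its own. Next to C7 stands a methylene group. Next to C2 stands a ring carbon with a hydrogen and a cyclopropyl group, the one substituent in the whole molecule. C3, bonded to C7, carries a hydrogen. N6 is double-bonded to C3, single-bonded to C2, and carries no hydrogen. N8 and N9, joined by a double bond, carry nothing else: N8 is tied to C7 and N9 to C2.

The step as drawn is `C1CC1[C@H]1C[C@H:7]2[CH:3]=[N:6][C@@H:2]1[N:9]=[N:8]2>>C1CC1[C@H]1C[CH:7]=[CH:3][N:6]=[CH:2]1.[N:8]#[N:9]`.

As drawn, from left to right, this step is a retro-Diels-Alder loss of dinitrogen from the bicyclic adduct of an azine and an alkene.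

Take the left side of the drawing. Between the bridgeheads C7 and C2 run three bridges of two atoms each: N8 and N9; C3 and N6; and the methylene with the cyclopropyl-bearing carbon. The two carbon-nitrogen bonds that tie the nitrogen bridge down are what goes. C7-N8 breaks and N9-C2 breaks, and no new link between atoms appears anywhere. The nitrogen bridge leaves as dinitrogen, so N8-N9 rises to a triple bond.

What stays behind is one ring of six atoms: C7, C3, N6, C2, the cyclopropyl-bearing carbon and the methylene. The double bonds shift inside that ring. C7-C3 rises to a double bond. C2-N6 rises to a double bond. N6-C3 drops to a single bond. So the carbon-nitrogen double bond has moved over by one position, from the C3 side of N6 to the C2 side, and a carbon-carbon double bond now stands in the ring as well. The product ring holds one nitrogen, N6.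

The carbon with the cyclopropyl group keeps all four of its partners, namely hydrogen, cyclopropyl, the methylene and C2, and it stays a stereocentre in the drawn product. C7 and C2 stop being stereocentres. No bond of the cyclopropyl ring changes as drawn. The hydrogens on C7, C3 and C2 stay where they are.

A bond's progress is the share made of its change in Wiberg bond order from end to end of the path; the energies, electronic, in the gas phase, at B3LYP-D3(BJ)/def2-SVP, count from the minimum at the reactant end of the path.

7.9 kcal/mol up to the saddle point, -32.1 kcal/mol from end to end of the path.

The saddle point in numbers: C7-N8 1.87 Å (bond order 0.55) and N9-C2 1.78 Å (bond order 0.60).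

There the two breaking bonds have come 39% of their way on the mean; in its class, 376 steps computed alike, the median is 39% and eight of ten lie between 36% and 42%: this step lies inside that span.

Of these steps the half with a reaction energy of -35.3 kcal/mol or under has its saddle points at a median of 38%, the other half at 39%: within a point of each other: in this class the two halves do not part; this step is of the less downhill half.

Three classes, computed alike and ordered by their median reaction energies, each with that median and, behind it, the median of how far the bonds have come at its saddle points: this step's own class, 376 steps: -35.3 kcal/mol, 39%; 2,211 steps of the kind a Claisen-type [3,3]-sigmatropic rearrangement of an allyl vinyl or allyl aryl ether, sulfide or amine: -16.3 kcal/mol, 44%; 110 steps of the kind a Chugaev elimination: +5.0 kcal/mol, 46%.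

Within 3 points of the median of this step's class: there lie eight of ten or more of its steps, and so much a next step of the class has to allow for.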